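In `C(CC)[CH:8]CN1C(S/C(=C\c2ccc(cc2)SC)C1=O)=S.N#C[CH:5]=[CH2:6]>>C(=C1/SC(N(C1=O)C[C@@H:8](CCC)[CH2:6][CH:5]C#N)=S)/c1ccc(SC)cc1`, C8 bears a propyl chain and a methylene group that links it to the ring nitrogen. That nitrogen sits between a carbonyl carbon and a thiocarbonyl carbon. C6 is the unsubstituted terminal carbon of the alkene, and C5 carries the cyano group. C8-C6 forms as the new bond, and C6-C5 becomes a single bond. In the product the radical centre sits at C5. In kind, the step is an addition of a carbon radical to an alkene with an acceptor group.

The forecaster reasoned that two alkyl substituents would make C8 a fairly nucleophilic radical. It reasoned that the alkene would be electron-poor, and that polar charge transfer into it should help the transition state. A pi bond traded for a sigma bond should make the step clearly exothermic, and that should give an early transition state with a long forming bond. The forecaster judged that the electronic barrier from separated partners would be low. It argued that binding between the partners would be partly given up at the transition state, and that this would raise the apparent barrier. It expected that tightening the pair into the transition state would cost some entropy, which should add to the free energy barrier.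

The optimised transition state shows C8-C6 measuring 2.29 Å in the transition state and C6-C5 measuring 1.36 Å in the transition state. The forecast of 2.31 Å for C8-C6 came out 0.02 Å too long. Flanking structures give C6-C5 at 1.33 Å in the path's first minimum, C8-C6 measuring 1.54 Å at the product end of the path and C6-C5 measuring 1.49 Å at the product end of the path.

Turning to energies, barriers count from the partners' complex, in gas-phase free energy (low modes treated after Grimme, at 298 K and 1 atm), save where noted. OrbMol v2 (a neural network potential) yielded energies and geometries. This step carries a barrier of 7.0 kcal/mol. The blind guess of 9.0 kcal/mol for the barrier was 2.0 kcal/mol too high. It comes with a reaction energy that comes to -25.1 kcal/mol between the two end minima. The path began from a single initial conformer. The potential approximates ωB97M-V/def2-TZVPD.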